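Question: from the structures alone, how high is the barrier for turning `N#C[C@H:4]([NH2:9])[CH:8]1[CH2:6][CH2:5]1` into `N#C[CH-:4][NH2+:9][CH2:5][CH:8]=[CH2:6]`, and what does the saddle point look like?

The forecaster thought at once of a rearrangement in which all the changing bonds would move in a single event. As drawn, the amino nitrogen N9 and the three-membered ring both sit on C4, next to the cyano group. In the product C4-C8 is lost, the ring bond C6-C5 breaks, and N9-C5 is a new bond. The ring carbons end up as an allyl group on nitrogen. C4 bears a formal negative charge and N9 a formal positive one.

The forecaster reasoned that cutting the link between C4 and the ring would be an ordinary cleavage between two carbons, repaid only in part by the cyano group spreading the emerging negative charge. It reasoned that opening the ring and the growing alkene would give back some energy. The forecaster argued that N9 would have to travel to reach C5, since it starts out attached to C4, and that the ring would have to twist on the way. In the forecaster's view the amine lone pair would be a weak nucleophile. The forecaster assumed that a charge-separated product with no solvent around it would lie high above the neutral starting material. The forecaster concluded that the transition state should therefore look like the product. It expected the ring bond to be largely broken there, and it expected the bond to nitrogen to be substantially formed. For the barrier it guessed the cost of a bond cleavage with only a partial refund.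

Now the geometry. In the starting minimum the optimised structure has a C6-C5 distance of 1.51 Å at the reactant end of the path, and the saddle point has a C6-C5 distance of 2.27 Å at the transition state. On this ring bond, the forecast of 2.25 Å for C6-C5 is 0.02 Å shorter than the calculated value and counts as a hit. The contact to nitrogen appears as an N9-C5 distance of 2.06 Å, on its way to an N9-C5 distance of 1.53 Å at the product end of the path. The blind forecast of 1.85 Å for N9-C5 at the transition state is 0.21 Å shorter than the calculated value. The third bond goes from a C4-C8 distance of 1.52 Å at the reactant end of the path to a C4-C8 distance of 1.99 Å at the transition state.

How far has each bond come? A note on definitions: charges are IAO charges and bond orders are Wiberg bond orders in the IAO basis, at B3LYP-D3(BJ)/def2-SVP. By that count N9-C5 has covered 46% of the way to its product bond order at the transition state, C4-C8 has covered 51% of the way to its product bond order and C6-C5 has covered 63% of the way to its product bond order. Averaged, the three forming and breaking bonds have made 53% of their change in bond order on average, and the calculation assigns a synchronicity of 0.91 at the transition state. As for where the saddle point lies, the blind forecast that the transition state would be late does not hold: the saddle point is central.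

Last the energies, with the convention stated once: what follows is electronic energy at ωB97M-V/def2-TZVP on geometries from B3LYP-D3(BJ)/def2-SVP in the gas phase wherever nothing else is named, with each barrier counted from the minimum at the reactant end of the path. The two ends of the path are separated by a reaction energy of 47.9 kcal/mol in electronic energy between the minima at the two ends of the path at ωB97M-V/def2-TZVP//B3LYP-D3(BJ)/def2-SVP in the gas phase. The climb to the saddle point comes out as a barrier of 88.0 kcal/mol in electronic energy above the minimum at the reactant end of the path at ωB97M-V/def2-TZVP//B3LYP-D3(BJ)/def2-SVP in the gas phase. Set against that, the blind forecast of 75.0 kcal/mol for the barrier in electronic energy above the minimum at the reactant end of the path at ωB97M-V/def2-TZVP//B3LYP-D3(BJ)/def2-SVP in the gas phase lies 13.0 kcal/mol under the calculated value.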